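`C[C:9](=[O:7])/[CH:5]=[CH:6]\[O:1][CH:4]=O>>C/[C:9]([O:7][CH:4]=O)=[CH:5]/[CH:6]=[O:1]`

`C[C:9](=[O:7])/[CH:5]=[CH:6]\[O:1][C:4](=O)C1CC1>>C/[C:9]([O:7][C:4](=O)C1CC1)=[CH:5]/[CH:6]=[O:1]`

As drawn, from left to right, either reaction is a 1,5-shift of an acyl group between the two oxygens of an enol ester of a 1,3-dicarbonyl compound.

The single change between the two structures is the group on C4: a hydrogen atom in the hydrogen member, a cyclopropyl group in the cyclopropyl member. That group stands directly on a reacting atom, as C4 gains a bond to one oxygen and loses its bond to the other. Each reactant is a methyl ketone that carries an ester oxygen at the other end of its carbon-carbon double bond. C9 bears the methyl group and the ketone oxygen O7 and is joined to C5; C5 is doubly bonded to C6; C6 bears O1, and O1 is bonded to C4, the carbonyl carbon of the ester. C9 and O1 are drawn on the same side of that double bond. The hydrogen member is a formate ester, the cyclopropyl member a cyclopropanecarboxylate ester. In both reactions O7-C4 forms and O1-C4 breaks. Along the chain, O7-C9 drops to a single bond, C9-C5 rises to a double bond, C5-C6 drops to a single bond, and C6-O1 rises to a double bond. Each product is an aldehyde at C6 and an enol ester through O7 on C9, with the group on C4 unchanged.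

Every barrier below is an electronic energy at B3LYP-D3(BJ)/def2-SVP; at 1.0 kcal/mol or less a gap counts as too close to call; each structure is the one optimised in the gas phase, with the solvent model added by a single-point calculation; both members' barriers are counted from the reactant at its lowest located minimum.

For the hydrogen member the barrier in the gas phase is 14.5 kcal/mol, for the cyclopropyl member it is 17.2 kcal/mol, a gap of 2.7 kcal/mol with the hydrogen member as the lower.

In a conductor-like polarizable continuum model of acetonitrile the calculation gives 14.8 kcal/mol for the hydrogen member and 17.8 kcal/mol for the cyclopropyl member; the hydrogen member's is the lower by 3.0 kcal/mol.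

The hydrogen member's barrier moves by +0.3 kcal/mol from the gas phase to the conductor-like model of acetonitrile, the cyclopropyl member's by +0.6 kcal/mol; with its sign, as the cyclopropyl member's barrier less the hydrogen member's, the gap reads +2.7 kcal/mol and then +3.0 kcal/mol: a move of 0.3 kcal/mol.

With 311 pairs of 235 reactions of this class counted, the median size of a barrier's move is 0.5 kcal/mol, that of a gap's move 0.3 kcal/mol; 0.8 kcal/mol or less is the move of eight gaps in ten; 175 of the pairs have a gap that is called in the gas phase: in the conductor-like model of acetonitrile the order is kept in 149 of these, turned round in none and too close to call in 26; this pair is among those counted.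

Should a further pair of this class come up, what the gap is in the gas phase serves as the estimate in the conductor-like model of acetonitrile, and eight of ten stay within 0.8 kcal/mol of that; the barriers themselves move somewhat further: 0.5 kcal/mol in the median against 0.3 kcal/mol, less than twice as far; what is counted is what the change of medium does to a pair's gap, not the error of the continuum model.

Worked on this pair: a move of 0.3 kcal/mol, within the allowance of 0.8 kcal/mol; the order of the two holds, with the hydrogen member the lower in the gas phase as in the conductor-like model of acetonitrile.

How often such an estimate holds was counted on some computed cases of the class; for further cases it may hold less often.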